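For the step `c1ccc([N+:8](=[NH:4])[NH-:9])cc1.[CH:6]#[CH:2]>>c1ccc([N:8]2[NH:4][CH:6]=[CH:2][NH:9]2)cc1`, what does each molecule bring, and which bonds does the product side have that the reactant side lacks?

In `[NH:4]=[N+:8]([NH-:9])c1ccccc1` a phenyl ring sits on the central nitrogen N8, which carries a formal positive charge; its two neighbours N4 and N9 each carry one hydrogen, and N9 also carries a formal negative charge. The other reactant, `[CH:6]#[CH:2]`, is the unsubstituted alkyne: C6 and C2 each carry one hydrogen and no other group, and as drawn the two ends of the alkyne are equivalent. The step drawn here, read from left to right, is a 1,3-dipolar cycloaddition of an azimine to an alkyne.

The product `[CH:2]1=[CH:6][NH:4][N:8](c2ccccc2)[NH:9]1` is one molecule, a ring of five atoms that holds N8, N4, C6, C2 and N9 in that order. Two bonds form: N4-C6 joins one end of the azimine to one alkyne carbon, and N9-C2 joins the other end to the other carbon. Each new bond links a nitrogen bearing one hydrogen to a carbon bearing one hydrogen, and N8 takes part in neither. N4-N8, drawn double in the azimine, drops to a single bond. C6-C2 is drawn triple in the alkyne and double in the ring. No pair of bonded atoms comes apart. N8 and N9 bear no formal charge in the product.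

The two reaction energies told here are taken between the separate, relaxed molecules of the two sides, as the product side's energy less the reactant side's; the geometries, the harmonic frequencies and the energies all come from one level, B3LYP-D3(BJ)/def2-SVP in the gas phase; the class is one in which two molecules become one. In electronic energy the reaction energy is -55.0 kcal/mol, with zero-point energy -50.5 kcal/mol: this step's correction comes to +4.5 kcal/mol. The correction is a change in zero-point energy, the energy that every vibration keeps even at absolute zero: where two molecules join, part of their translation and rotation turns into new vibrations, which add to the product side's zero-point energy. Over all 22,029 computed steps in which two molecules become one, whatever their class, none larger than 28 non-hydrogen atoms, +4.5 kcal/mol is the median correction, and from +3.4 kcal/mol to +5.6 kcal/mol lie four in five; where no class is known, add 4.5 kcal/mol to the electronic reaction energy and keep a margin of 1.1 kcal/mol. That margin comes from the classes counted, most of them cycloadditions, and holds less often outside them. The 413 steps counted for this class have their median correction at +4.1 kcal/mol, and four in five of the corrections lie between +3.6 kcal/mol and +4.5 kcal/mol; this step lies at the upper end of that range. The finer rule puts the reaction energy with zero-point energy of a further step of the class at its electronic reaction energy plus 4.1 kcal/mol, margin 0.5 kcal/mol (how far that range reaches from its median); a margin here is on the correction alone, not on the reaction energy's own accuracy. On this step the rule by the count of molecules gives -50.5 kcal/mol, which is the computed value to the tenth. The class's rule, worked likewise: -55.0 kcal/mol plus 4.1 kcal/mol gives -50.9 kcal/mol, 0.4 kcal/mol from the computed -50.5 kcal/mol, inside the class's margin of 0.5 kcal/mol; on this step the rule by the count of molecules is the closer of the two.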